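What is attached to the atoms that react? Take the step as drawn: `[N-:1]=[N+:7]=[O:5].COC(=O)[C:8](NC(C)=O)=[CH2:2]>>COC(=O)[C@:8]1(NC(C)=O)[O:5][N:7]=[N:1][CH2:2]1`. C8 carries an ester group and an acetamido nitrogen, while C2 is the bare methylene end of the double bond C8-C2. In the other partner, N1 and O5 are the two ends of a three-atom chain with N7 in the middle. The new bonds are O5-C8 and N1-C2, so a five-membered ring closes. C8-C2 drops to a single bond, and O5-N7 drops to a single bond as well. The step drawn here, read from left to right, is a 1,3-dipolar cycloaddition of nitrous oxide to an alkene.

What barrier should such a pair have? From the structures one would expect the dipole to be a reluctant partner. The forecaster reasoned that the linear chain must bend substantially to reach the transition state. It reasoned that a large gap between the frontier orbitals would keep both ends from interacting strongly with the alkene. The forecaster expected the acetamido group to push electron density onto C2 and the ester to draw it from C8. That substitution should bring the barrier somewhat below that of a plain alkene. The forecaster reasoned that the cost of bending the dipole and the weakness of the new oxygen-carbon bond would work against that gain.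

And the energy of the whole step? The forecaster reasoned that trading two pi bonds for two sigma bonds should release energy. It expected the weakly bonded ring with its oxygen-nitrogen linkage to give part of that back. The forecaster judged that the dipole would lose stabilisation and that the alkene would lose its conjugation with the ester and the amide. It concluded that the step should still release energy on balance.

Which barrier, though? One saddle point can be quoted as several numbers, so the convention has to be fixed before any of them means anything. Barriers are counted from the separated molecules; unless something else is named they are given in electronic energy, in the gas phase, at ωB97M-V/def2-TZVP//B3LYP-D3(BJ)/def2-SVP. The calculation arrives at a 28.3 kcal/mol barrier in electronic energy above the separated molecules at ωB97M-V/def2-TZVP//B3LYP-D3(BJ)/def2-SVP in the gas phase. The blind forecast of 25.0 kcal/mol for the barrier in electronic energy above the separated molecules at ωB97M-V/def2-TZVP//B3LYP-D3(BJ)/def2-SVP in the gas phase came out 3.3 kcal/mol too low.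

How much of this rests on the method? Keeping the structures of the saddle point and of the minima on both sides as B3LYP-D3(BJ)/def2-SVP gave them, the barrier in electronic energy above the separated molecules in the gas phase is 21.2 kcal/mol at B3LYP-D3(BJ)/def2-SVP, 25.7 kcal/mol at M06-2X/6-31G(d), 30.3 kcal/mol at ωB97X-D/def2-TZVP and 28.3 kcal/mol at ωB97M-V/def2-TZVP. What does a change of level do against the functional behind the geometries? Going from B3LYP-D3(BJ)/def2-SVP to M06-2X/6-31G(d)//B3LYP-D3(BJ)/def2-SVP, in electronic energy in the gas phase, raises the barrier, counted from the separated molecules, by 4.5 kcal/mol. Going from B3LYP-D3(BJ)/def2-SVP to ωB97X-D/def2-TZVP//B3LYP-D3(BJ)/def2-SVP, in electronic energy in the gas phase, raises the barrier, counted from the separated molecules, by 9.1 kcal/mol.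

Does a surrounding continuum move the number? Going from the gas phase to a conductor-like polarizable continuum model of acetonitrile at B3LYP-D3(BJ)/def2-SVP, in electronic energy, moves the barrier, counted from the separated molecules, by 0.1 kcal/mol, which counts as about the same. Next, going from the gas phase to a conductor-like polarizable continuum model of toluene at B3LYP-D3(BJ)/def2-SVP, in electronic energy, moves the barrier, counted from the separated molecules, by 0.1 kcal/mol, which counts as about the same. Going from the gas phase to the SMD (solvation model based on density) continuum model of acetonitrile at B3LYP-D3(BJ)/def2-SVP, in electronic energy, lowers the barrier, counted from the separated molecules, by 2.0 kcal/mol. Then, going from the gas phase to the SMD (solvation model based on density) continuum model of toluene at B3LYP-D3(BJ)/def2-SVP, in electronic energy, lowers the barrier, counted from the separated molecules, by 1.1 kcal/mol.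

Where does the step lead? The geometry's own level shows a 2.7 kcal/mol reaction energy in electronic energy between the minima at the two ends of the path at B3LYP-D3(BJ)/def2-SVP in the gas phase. The path ends with a -5.2 kcal/mol reaction energy in electronic energy between the minima at the two ends of the path at ωB97M-V/def2-TZVP//B3LYP-D3(BJ)/def2-SVP in the gas phase. The separated molecules give a -8.6 kcal/mol reaction energy in electronic energy between the separate, relaxed molecules of the two sides at ωB97M-V/def2-TZVP//B3LYP-D3(BJ)/def2-SVP in the gas phase. The blind forecast of -14.0 kcal/mol for the reaction energy in electronic energy between the separate, relaxed molecules of the two sides at ωB97M-V/def2-TZVP//B3LYP-D3(BJ)/def2-SVP in the gas phase came out 5.4 kcal/mol too low.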